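Start with what sits on the reacting atoms in `O=[N+]([O-])c1cccc([C:5]([CH:3]=[C:2]=[O:7])=[O:8])c1.C[C:10]#[CH:4]>>C[c:10]1[o:8][c:5](-c2cccc([N+](=O)[O-])c2)[cH:3][c:2](=[O:7])[cH:4]1`. On the left, C2 is the ketene carbon, carrying O7 and joined to C3. C3 bears one hydrogen and links the ketene to C5, the ketone carbon. C5 holds the ketone oxygen O8 and a benzene ring with a nitro group in the meta position. In the alkyne, C10 carries the methyl group and C4 carries the hydrogen.

Two bonds must form: O8-C10 and C2-C4. The ketone oxygen ends up bonded to the methyl-bearing carbon and the ketene carbon to the hydrogen-bearing one. In the drawing, O8-C5 drops to a single bond, C5-C3 rises to a double bond, C3-C2 drops to a single bond and C4-C10 drops from a triple to a double bond. The product has a six-membered ring with one oxygen in it, and the nitro-substituted benzene ring comes through untouched.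

The step drawn here, read from left to right, is a [4+2] cycloaddition of an alpha-oxoketene with an alkyne to a 4H-pyran-4-one.

A chemist planning around this step wants two numbers: how high is the barrier, and how much energy separates the two sides? And how much does each number depend on the level used? The saddle point and the minima on both sides were optimised at B3LYP-D3(BJ)/def2-SVP. Five other levels then supply single-point energies on those same structures.

Energies are given in electronic energy at B3LYP-D3(BJ)/def2-SVP in the gas phase, unless something else is named, and a barrier is counted from the separated molecules. For this step, the calculation gives a barrier in electronic energy above the separated molecules at B3LYP-D3(BJ)/def2-SVP in the gas phase that comes to 11.8 kcal/mol. The first single point brings a barrier in electronic energy above the separated molecules at B3LYP/6-31G(d)//B3LYP-D3(BJ)/def2-SVP in the gas phase that comes to 15.3 kcal/mol. The second brings a barrier in electronic energy above the separated molecules at B3LYP/def2-SVP//B3LYP-D3(BJ)/def2-SVP in the gas phase that comes to 17.2 kcal/mol. Next in line stands a barrier in electronic energy above the separated molecules at ωB97X-D/def2-SVP//B3LYP-D3(BJ)/def2-SVP in the gas phase that comes to 16.9 kcal/mol, and the fourth single point supplies a barrier in electronic energy above the separated molecules at ωB97X-D/def2-TZVP//B3LYP-D3(BJ)/def2-SVP in the gas phase that comes to 19.8 kcal/mol. The fifth gives a barrier in electronic energy above the separated molecules at M06-2X/def2-TZVP//B3LYP-D3(BJ)/def2-SVP in the gas phase that comes to 20.0 kcal/mol.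

Now the two ends of the path, with the separate molecules on each side. The starting figure is a reaction energy in electronic energy between the separate, relaxed molecules of the two sides at B3LYP-D3(BJ)/def2-SVP in the gas phase that comes to -63.3 kcal/mol. Then comes a reaction energy in electronic energy between the separate, relaxed molecules of the two sides at B3LYP/6-31G(d)//B3LYP-D3(BJ)/def2-SVP in the gas phase that comes to -59.0 kcal/mol, and next a reaction energy in electronic energy between the separate, relaxed molecules of the two sides at B3LYP/def2-SVP//B3LYP-D3(BJ)/def2-SVP in the gas phase that comes to -57.4 kcal/mol. The third and fourth single points give a reaction energy in electronic energy between the separate, relaxed molecules of the two sides at ωB97X-D/def2-SVP//B3LYP-D3(BJ)/def2-SVP in the gas phase that comes to -64.6 kcal/mol and a reaction energy in electronic energy between the separate, relaxed molecules of the two sides at ωB97X-D/def2-TZVP//B3LYP-D3(BJ)/def2-SVP in the gas phase that comes to -57.8 kcal/mol. The fifth supplies a reaction energy in electronic energy between the separate, relaxed molecules of the two sides at M06-2X/def2-TZVP//B3LYP-D3(BJ)/def2-SVP in the gas phase that comes to -57.2 kcal/mol.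

How far does each barrier stand from the one at the geometry's own level? Beginning with the first single point, going from B3LYP-D3(BJ)/def2-SVP to B3LYP/6-31G(d)//B3LYP-D3(BJ)/def2-SVP, in electronic energy in the gas phase, raises the barrier, counted from the separated molecules, by 3.5 kcal/mol. As for the dispersion term, at B3LYP-D3(BJ)/def2-SVP, in electronic energy, the D3(BJ) dispersion term lowers the barrier, counted from the separated molecules, by 5.4 kcal/mol. For the third single point, going from B3LYP-D3(BJ)/def2-SVP to ωB97X-D/def2-SVP//B3LYP-D3(BJ)/def2-SVP, in electronic energy in the gas phase, raises the barrier, counted from the separated molecules, by 5.1 kcal/mol. For the fourth, going from B3LYP-D3(BJ)/def2-SVP to ωB97X-D/def2-TZVP//B3LYP-D3(BJ)/def2-SVP, in electronic energy in the gas phase, raises the barrier, counted from the separated molecules, by 8.0 kcal/mol. And for the fifth, going from B3LYP-D3(BJ)/def2-SVP to M06-2X/def2-TZVP//B3LYP-D3(BJ)/def2-SVP, in electronic energy in the gas phase, raises the barrier, counted from the separated molecules, by 8.2 kcal/mol.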